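`C/[CH:6]=[CH:8]/[CH:3]=[CH:4]/Cl.N#C[C:7]#[CH:9]`

Bonds to make: C6-C7 and C4-C9, in `C/[CH:6]=[CH:8]/[CH:3]=[CH:4]/Cl.N#C[C:7]#[CH:9]>>C[C@@H:6]1[CH:8]=[CH:3][C@H:4](Cl)[CH:9]=[C:7]1C#N`.

As drawn, from left to right, this step is a Diels-Alder reaction with an alkyne as the dienophile.

The diene is an open chain of five carbons: a methyl group on C6, double bonds C6-C8 and C3-C4, both drawn trans, the single bond C8-C3 between them, and a chlorine on C4. The alkyne has the triple bond C7-C9, with a cyano group on C7 and one hydrogen on C9. The product side is one molecule, a six-membered carbon ring running C6, C8, C3, C4, C9, C7. C6-C7 and C4-C9 are its new single bonds. No atom pair comes apart as drawn; what is gone is a double or triple bond at three places. C6-C8 drops to a single bond, C3-C4 drops to a single bond, and C7-C9 drops to a double bond. C8-C3 rises to a double bond. The new bond C6-C7 puts the methyl-bearing carbon next to the cyano-bearing carbon, while C4-C9 joins the chlorine-bearing carbon to the carbon with the hydrogen. C6 and C4 stand opposite each other in the ring, and both are drawn as stereocentres.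

Electronic energies in the gas phase are used throughout; a reaction energy is the difference between the separate, relaxed molecules of the two sides; the geometries come from B3LYP-D3(BJ)/def2-SVP and stay the same at both levels.

For this step the calculation gives a reaction energy of -65.0 kcal/mol at B3LYP-D3(BJ)/def2-SVP and of -59.3 kcal/mol at B3LYP-D3(BJ)/def2-TZVP; that is a shift of +5.7 kcal/mol.

Over 121 counted steps of this class, the shift has a median of +5.7 kcal/mol, eight of ten from +4.9 kcal/mol to +8.3 kcal/mol; among those counted, this step lies inside that span.

For a further step in this class, the estimate of the reaction energy at B3LYP-D3(BJ)/def2-TZVP is the value at B3LYP-D3(BJ)/def2-SVP plus 5.7 kcal/mol, with a margin of 2.6 kcal/mol (how far the span above reaches from its median); what the margin covers is the shift's spread among the counted steps, not the error of either level.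

Worked on this step, -65.0 kcal/mol plus 5.7 kcal/mol makes -59.3 kcal/mol: the value at B3LYP-D3(BJ)/def2-TZVP, to the tenth.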